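I begin where the forecaster began. It could see the two structures, the bonds that change, the level, the medium and the question. It could see no number of the calculation: no energy, no length, no charge. I lay out the same things. The step as drawn is `C1CC1[N+:1](=[CH2:3])[O-:7].C[C:4](C)=[CH:8]C(F)(F)F>>C[C:4]1(C)[CH2:3][N:1](C2CC2)[O:7][C@H:8]1C(F)(F)F`.

The step drawn here, read from left to right, is a 1,3-dipolar cycloaddition of a nitrone to an alkene.

Partner A is `[CH2:3]=[N+:1]([O-:7])C1CC1`, which bears N1, C3 and O7, and partner B is `C[C:4](C)=[CH:8]C(F)(F)F`, which bears C4 and C8.

I read the drawing now, atom by atom. N1 carries the cyclopropyl group, O7 and the methylene carbon C3. C4 carries two methyl groups. C8 carries the trifluoromethyl group and one hydrogen. C3-C4 forms. O7-C8 forms. C3-N1 drops to a single bond. C4-C8 drops to a single bond. So the carbon end of partner A ends up on the carbon with the two methyl groups, and the oxygen end ends up on the carbon with the trifluoromethyl group. The drawn product holds a ring of five atoms: N1, C3, C4, C8 and O7. In that product C4 is bound to four carbons.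

The drawing gives no energy. So I write down the forecaster's line of thought and commit to nothing of my own yet.

The forecaster reasoned that the two methyl groups on C4 would make the approach of C3 difficult. It judged that the new quaternary centre would lengthen and weaken C3-C4 at the transition state. The forecaster expected the trifluoromethyl group to polarise the alkene in favour of the oxygen end, which is probably mistaken, as that group tends to make C4, not C8, the electrophilic carbon. So, on the forecaster's reasoning, C3-C4 should be the longer distance and O7-C8 the shorter one. The forecaster judged that the methyl groups would push the barrier above that of a simple terminal alkene. It reasoned that an unstabilized nitrone in a strongly exothermic step would reach an early transition state. Both bonds should still be well beyond their final lengths there.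

Now I turn to the calculation, and I go straight to the height of the climb. Here the level is ωB97M-V/def2-TZVP//B3LYP-D3(BJ)/def2-SVP in the gas phase, energies are told in electronic energy and a barrier is measured from the separated molecules, save where something else is named. I line up several methods to see the spread, and I end on the one that counts here. On the geometries optimised at B3LYP-D3(BJ)/def2-SVP, the saddle point's and those of the minima on both sides, the barrier in electronic energy above the separated molecules in the gas phase comes to 9.0 kcal/mol at B3LYP-D3(BJ)/def2-SVP, 18.5 kcal/mol at B3LYP/6-31G(d), 15.7 kcal/mol at B3LYP-D3(BJ)/def2-TZVP, 13.3 kcal/mol at M06-2X/6-311+G(d,p) and 15.0 kcal/mol at ωB97M-V/def2-TZVP. The blind forecast of 15.5 kcal/mol for the barrier in electronic energy above the separated molecules at ωB97M-V/def2-TZVP//B3LYP-D3(BJ)/def2-SVP in the gas phase was 0.5 kcal/mol too high, which counts as a hit.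

What goes into a climb like this? I split it into what each partner pays and what the contact between them returns. The 15.7 kcal/mol of electronic energy to distort partner A, the 14.1 kcal/mol of electronic energy to distort partner B and the electronic interaction energy of -20.8 kcal/mol between them add up to the barrier of 9.0 kcal/mol in electronic energy above the separated molecules at B3LYP-D3(BJ)/def2-SVP in the gas phase.

Next I look at the frontier orbitals of the two partners. Partner A brings the HOMO of partner A at -6.1 eV at B3LYP-D3(BJ)/def2-SVP and the LUMO of partner A at -0.7 eV at B3LYP-D3(BJ)/def2-SVP. Partner B brings the HOMO of partner B at -7.5 eV at B3LYP-D3(BJ)/def2-SVP and the LUMO of partner B at -0.6 eV at B3LYP-D3(BJ)/def2-SVP. Set across each other, the gap from the HOMO of partner B to the LUMO of partner A at B3LYP-D3(BJ)/def2-SVP, 6.7 eV, is larger than the gap from the HOMO of partner A to the LUMO of partner B at B3LYP-D3(BJ)/def2-SVP, 5.6 eV.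

Now the geometry of the saddle point, one bond at a time. The path in hand is the exo one, and at the saddle point the reacting atoms form a ring of five atoms. I take the carbon-carbon bond to start. The optimised structure has a C3-C4 distance of 2.05 Å at the transition state. The forecast of 2.35 Å for C3-C4 was 0.30 Å too long.

Now the bond to oxygen. The same structure has an O7-C8 distance of 2.13 Å. The forecast of 2.10 Å for O7-C8 was 0.03 Å too short, which counts as a hit. The guess that C3-C4 would be the longer distance does not hold: it is shorter than O7-C8 at the transition state.

I want the far end of both distances as well. The product ring carries a C3-C4 distance of 1.55 Å at the product end of the path and an O7-C8 distance of 1.43 Å.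

Lengths are one measure, and I want a second. Charges are IAO charges and bond orders are Wiberg bond orders in the IAO basis, at B3LYP-D3(BJ)/def2-SVP. The saddle point carries a bond order of 0.47 for C3-C4 at the transition state and a bond order of 0.35 for O7-C8. The bonds already present in the partners show a bond order of 1.30 for C3-N1, a bond order of 1.40 for C4-C8 and a bond order of 1.23 for N1-O7.

Now the path as a whole. Along the path the bonds change in one stage.

How far have the new bonds come? C3-C4 stands at 49% of its change in bond order at the transition state, and O7-C8 stands at 36% of its change in bond order. On average the two forming bonds stand at 42% of their change in bond order. The blind forecast that the transition state would be early does not hold: the transition state is central.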